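How close can someone get to the transition state of this ring closure and to its barrier with only the structures to go on?

Let us take it in the order a reader of the structures would. Begin with what the forecaster could see, and what not. Hidden from it were all the numbers of the calculation; in view were the structures, the bonds that change, the level and the medium. Partner A is `[S-:8][N+:6]#[C:2]c1ccccc1`, which bears C2, N6 and S8, and partner B is `[CH2:5]=[CH:1]OC`, which bears C1 and C5. C1 carries the methoxy group and C2 the phenyl ring. Two bonds form, C2-C5 and S8-C1, while C2-N6 drops to a double bond and C5-C1 drops to a single bond. The product is a five-membered ring.

The forecaster reasoned that the oxygen lone pair would push electron density onto C5 and that C2 would be the electrophilic end of the dipole. The forecaster expected C2-C5 to be the shorter of the two contacts at the transition state. It reasoned that large sulfur with its long bonds would leave S8-C1 the longer contact. The forecaster reasoned that the dipole would offer low-lying acceptor orbitals to the alkene, and that the methoxy group should lower the barrier a little. The forecaster expected a strongly exothermic step because the linear dipole would become a stable ring with two new bonds, and it concluded that the transition state would be early.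

Now to the calculation, one item at a time, with geometry before energy. The calculation finds a saddle point with a single imaginary frequency of 298i cm-1. Its optimised structure has C2-C5 at 2.23 Å at the transition state. The forecast of 2.20 Å for C2-C5 came out 0.03 Å too short, which counts as a hit. Turn to the sulfur side of the ring, where the same structure has S8-C1 at 3.00 Å. The forecast of 2.70 Å for S8-C1 came out 0.30 Å too short. For comparison, the finished ring carries C2-C5 at 1.52 Å at the product end of the path and S8-C1 at 1.88 Å. Look next at the motion across the saddle point: C2-C5 makes up 83% of the stretching of the two forming bonds in the imaginary mode, and S8-C1 makes up 17% of the stretching of the two forming bonds in the imaginary mode.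

Lengths are one measure of progress, and bond orders are another. Here bond orders are Wiberg bond orders in the IAO basis, at B3LYP-D3(BJ)/def2-SVP. The two new contacts have a bond order of 0.29 for C2-C5 at the transition state and a bond order of 0.17 for S8-C1. The two old multiple bonds have a bond order of 2.13 for C2-N6 and a bond order of 1.59 for C5-C1. Set against the full change, C2-C5 stands at 29% of its change in bond order, and S8-C1 stands at 18% of its change in bond order. The two forming bonds have made 24% of their change in bond order on average, with a synchronicity of 0.76 at the transition state. The blind forecast that the transition state would be early holds: the transition state is early. Along the path the bonds change in one stage.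

That leaves the energies, and one convention has to come first. Barriers are counted from the complex of the two partners; unless something else is named they are given in electronic energy, in the gas phase, at ωB97M-V/def2-TZVP//B3LYP-D3(BJ)/def2-SVP. Across the whole path lies a reaction energy of -44.5 kcal/mol in electronic energy between the minima at the two ends of the path at ωB97M-V/def2-TZVP//B3LYP-D3(BJ)/def2-SVP in the gas phase. On the cost of distortion, the electronic distortion energy of partner B at B3LYP-D3(BJ)/def2-SVP in the gas phase, 6.1 kcal/mol, is smaller than that of partner A, 13.2 kcal/mol. The 13.2 kcal/mol of electronic energy to distort partner A, the 6.1 kcal/mol of electronic energy to distort partner B and the electronic interaction energy of -15.3 kcal/mol between them add up to the barrier of 4.0 kcal/mol in electronic energy above the separated molecules at B3LYP-D3(BJ)/def2-SVP in the gas phase.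

The question from the start still stands: how high is the barrier? The calculation puts the step at a barrier in electronic energy above the complex of the two partners at ωB97M-V/def2-TZVP//B3LYP-D3(BJ)/def2-SVP in the gas phase that comes to 15.0 kcal/mol. The blind forecast of 11.0 kcal/mol for the barrier in electronic energy above the complex of the two partners at ωB97M-V/def2-TZVP//B3LYP-D3(BJ)/def2-SVP in the gas phase came out 4.0 kcal/mol too low.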